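`C/[C:5](=[CH:8]\CCCC[CH:2]=[CH2:3])[CH:4]=[CH2:7]`

A methyl group sits on C5, which is double-bonded to C8 and singly bonded to C4. C4 is double-bonded to the methylene end C7. C8 also carries a chain of four methylene groups, and the far end of that chain is C2, which is double-bonded to the methylene end C3. The reaction as drawn is `C/[C:5](=[CH:8]\CCCC[CH:2]=[CH2:3])[CH:4]=[CH2:7]>>C[C:5]1=[CH:4][CH2:7][CH2:3][C@@H:2]2CCCC[C@H:8]21`. As drawn, from left to right, this step is an intramolecular Diels-Alder reaction. Two bonds form, C8-C2 and C7-C3. C5-C4 rises to a double bond, while C8-C5, C4-C7 and C2-C3 each drop to a single bond. The product holds two fused six-membered rings. At the saddle point the ring fusion is trans.

The forecaster reasoned that a concerted cycloaddition without activating substituents would run in one stage. The forecaster argued that C7-C3 would change before C8-C2. The bond C7-C3 would join two unencumbered methylene ends, and C8-C2 would join two more substituted carbons pulled together by the tether. The forecaster judged that the lack of activation and the trans-fused geometry would push the barrier above that of the simplest parent case. The forecaster concluded that an exothermic but thermally demanding cycloaddition should have a central transition state.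

Along the path, the atoms to watch are C8 and C2 on one side and C7 and C3 on the other. Here the level is B3LYP-D3(BJ)/def2-SVP in the gas phase, energies are told in electronic energy and a barrier is measured from the minimum at the reactant end of the path, save where something else is named. By bond order is meant the Wiberg bond order in the IAO basis. On the climb, the pairs to read are C8-C2 and C7-C3: 26% into the stretch of the path in which the bonds change, the electronic energy at B3LYP-D3(BJ)/def2-SVP in the gas phase stands at 13.1 kcal/mol above the minimum at the reactant end of the path; C8-C2 is 2.51 Å long (bond order 0.12), C7-C3 is 2.49 Å long (0.14). Where does the transition state lie? The transition state lies at 46% of the stretch of the path in which the bonds change. How far have C8-C2 and C7-C3 changed at that point? The blind forecast that the transition state would be central does not hold: the two forming bonds have made 34% of their change in bond order at the transition state, on average: by that measure (under 40% early, over 60% late) it is early; where it lies on the way, in per cent of the stretch, is another measure. Do these two bonds change one after the other? The blind forecast that C7-C3 would change before C8-C2 along the path stays open: the calculation does not settle it. At the transition state, C7-C3 and C8-C2 are about equally far along. And does the path run through the bond changes in a single sweep, or in parts? The blind forecast that the path would run in one stage holds: along the path the bonds change in one stage.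

How high does the energy stand at the transition state? The calculation gives a barrier of 23.3 kcal/mol at ωB97M-V/def2-TZVP//B3LYP-D3(BJ)/def2-SVP in the gas phase, in electronic energy, above the minimum at the reactant end of the path. The path's own profile shows a barrier of 16.9 kcal/mol at B3LYP-D3(BJ)/def2-SVP in the gas phase, in electronic energy, above the minimum at the reactant end of the path. The blind forecast of 28.0 kcal/mol for the barrier in electronic energy above the minimum at the reactant end of the path at B3LYP-D3(BJ)/def2-SVP in the gas phase proved 11.1 kcal/mol too high.

Then C8-C2 and C7-C3 again: 50% into the stretch of the path in which the bonds change, the electronic energy at B3LYP-D3(BJ)/def2-SVP in the gas phase stands at 16.4 kcal/mol above the minimum at the reactant end of the path; C8-C2 is 2.27 Å long (bond order 0.37), C7-C3 is 2.21 Å long (0.42). The path goes on beyond the point at 50% of that stretch: the energy there is still 57.3 kcal/mol above the minimum at the product end of the path. The step has a reaction energy of -40.9 kcal/mol at B3LYP-D3(BJ)/def2-SVP in the gas phase, in electronic energy, between the minima at the two ends of the path.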